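Which groups sit on the reacting atoms of `C[c:4]1[cH:1][c:8](N)[nH][c:5]1C>>C[C:4]1=[CH:1][C@@:8]2(N)N[C@@:5]12C`? An amino group sits on C8, a methyl group on C4 and another on C5, and C1 carries a hydrogen.

The steps of one class all share one pattern of changing bonds between the same elements; in this step a carbon-carbon bond forms, an aromatic carbon-carbon bond becomes a double bond, two aromatic carbon-carbon bonds become single bonds and two aromatic carbon-nitrogen bonds become single bonds; the members are steps that start from one molecule, taken from two public data sets and computed anew. For the class it counts which bonds change and which of them share an atom, nothing else in the molecule; no member has more than 9 non-hydrogen atoms.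

What is the reactant? It is a pyrrole, a five-membered aromatic ring of four carbons and one nitrogen. The ring nitrogen bears a hydrogen and stands between C8 and C5, and the carbon path from C8 to C5 runs through C1 and C4. As drawn, C8 and C5 share no bond.

Which bonds change? C8-C5 forms across the ring. C8-C1 drops to a single bond, C5-C4 drops to a single bond, and C4-C1 rises to a double bond.

What is new in the product? The new C8-C5 bond divides the old ring into two: a three-membered ring of C8, C5 and the nitrogen, and a four-membered ring of C8, C1, C4 and C5, which holds the double bond. The two rings share C8-C5. C8 now bears its amino group, the ring nitrogen, C1 and C5; C5 bears its methyl group, the ring nitrogen, C4 and C8.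

The geometries come from B3LYP-D3(BJ)/def2-SVP; the barriers, electronic energies in the gas phase, count from the minimum at the reactant end of the path.

This step's barrier reads 93.5 kcal/mol at B3LYP-D3(BJ)/def2-SVP and 91.4 kcal/mol at ωB97M-V/def2-TZVP, a move by -2.1 kcal/mol. In its class, 60 steps computed alike, the same change comes to -2.7 kcal/mol in the median and to between -3.5 kcal/mol and -1.8 kcal/mol in eight of ten: this step lies inside that span. With the median of the class added, the barrier at B3LYP-D3(BJ)/def2-SVP met the one at ωB97M-V/def2-TZVP within 0.9 kcal/mol in eight of ten or more of the counted steps; the same sum and allowance serve for a next step computed alike. Left as it stands, this step's 93.5 kcal/mol at B3LYP-D3(BJ)/def2-SVP lies 2.1 kcal/mol from its barrier at ωB97M-V/def2-TZVP; the sum with the median, 90.8 kcal/mol, is 0.6 kcal/mol off, within the allowance. The 60 steps counted include this step.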